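Look at what sits around the reacting atoms in the drawing: `COC(=O)[C@@:1]12[C@@H](c3ncco3)C[C@@H:6]([CH:4]=[CH:2]1)[O:7][C:5]2=O>>COC(=O)[C:1]1=[CH:2][CH:4]=[CH:6]C[C@@H]1c1ncco1.O=[C:5]=[O:7]`. C1 is a quaternary bridgehead carbon. It carries the methyl ester group, the lactone carbonyl carbon C5 and the alkene carbon C2, and its fourth neighbour is the saturated carbon that bears the oxazole ring. At the other bridgehead you find C6, a carbon with one hydrogen, joined to the lactone oxygen O7, to the alkene carbon C4 and to a methylene group. What ties the lactone bridge to the carbon ring? Just two bonds, C1-C5 and C6-O7.

As drawn, from left to right, this step is a retro-Diels-Alder loss of carbon dioxide from the bicyclic adduct of a 2-pyrone and an alkene.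

What must change on the way to the right-hand side? C1-C5 breaks and C6-O7 breaks. O7-C5 rises to a double bond, and the bridge leaves as carbon dioxide. C1-C2 rises to a double bond, C4-C6 rises to a double bond, and C2-C4 drops to a single bond. The product keeps a six-membered carbon ring, now with two conjugated double bonds.

What should set the barrier? The forecaster reasoned that stretching two sigma bonds at once would be the main cost. It expected the new diene conjugation and the stability of carbon dioxide to pay back part of that cost at the transition state. The forecaster thought that the bicyclic cage would help and that the ester group on C1 would lower the transition state by conjugating with the forming C1-C2 double bond. And the overall energy change? The forecaster reasoned that trading two sigma bonds for two pi bonds would alone be uphill. It expected the opening of the cage, the diene conjugation extended by the ester and the strong bonds of carbon dioxide to outweigh that and leave the step downhill.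

How high is the climb, then? Barriers are counted from the reactant at its lowest located minimum; unless something else is named they are given in electronic energy, in the gas phase, at ωB97M-V/def2-TZVP//B3LYP-D3(BJ)/def2-SVP. For this saddle point the calculation arrives at a 35.6 kcal/mol barrier in electronic energy above the reactant at its lowest located minimum at ωB97M-V/def2-TZVP//B3LYP-D3(BJ)/def2-SVP in the gas phase. The blind forecast of 33.0 kcal/mol for the barrier in electronic energy above the reactant at its lowest located minimum at ωB97M-V/def2-TZVP//B3LYP-D3(BJ)/def2-SVP in the gas phase lies 2.6 kcal/mol under the calculated value.

Does that figure depend on the electronic method? Keep the geometries fixed and compare. With the saddle point and the minima on both sides kept as optimised at B3LYP-D3(BJ)/def2-SVP, the barrier in electronic energy above the reactant at its lowest located minimum in the gas phase comes to 28.8 kcal/mol at B3LYP-D3(BJ)/def2-SVP, 32.7 kcal/mol at PBE0-D3(BJ)/def2-TZVP, 35.8 kcal/mol at ωB97X-D/def2-SVP and 35.6 kcal/mol at ωB97M-V/def2-TZVP. How far do the other two methods move from the one that made the geometries? Set against B3LYP-D3(BJ)/def2-SVP, PBE0-D3(BJ)/def2-TZVP//B3LYP-D3(BJ)/def2-SVP raises the barrier, counted from the reactant at its lowest located minimum, by 3.9 kcal/mol, both in electronic energy in the gas phase. Set against B3LYP-D3(BJ)/def2-SVP, ωB97X-D/def2-SVP//B3LYP-D3(BJ)/def2-SVP raises the barrier, counted from the reactant at its lowest located minimum, by 7.0 kcal/mol, both in electronic energy in the gas phase.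

What does a continuum around the molecule do to the barrier? Four such models were tried with the method of the geometries. Going from the gas phase to a conductor-like polarizable continuum model of acetonitrile at B3LYP-D3(BJ)/def2-SVP, in electronic energy, lowers the barrier, counted from the reactant at its lowest located minimum, by 1.3 kcal/mol; going from the gas phase to the SMD (solvation model based on density) continuum model of acetonitrile at B3LYP-D3(BJ)/def2-SVP, in electronic energy, moves the barrier, counted from the reactant at its lowest located minimum, by 0.9 kcal/mol, which counts as about the same. Going from the gas phase to a conductor-like polarizable continuum model of toluene at B3LYP-D3(BJ)/def2-SVP, in electronic energy, moves the barrier, counted from the reactant at its lowest located minimum, by 0.6 kcal/mol, which counts as about the same; going from the gas phase to the SMD (solvation model based on density) continuum model of toluene at B3LYP-D3(BJ)/def2-SVP, in electronic energy, moves the barrier, counted from the reactant at its lowest located minimum, by 0.4 kcal/mol, which counts as about the same.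

And where does the step lead? The path ends at a reaction energy of -9.2 kcal/mol in electronic energy between the minima at the two ends of the path at ωB97M-V/def2-TZVP//B3LYP-D3(BJ)/def2-SVP in the gas phase. The geometry's own method gives a reaction energy of -13.3 kcal/mol in electronic energy between the minima at the two ends of the path at B3LYP-D3(BJ)/def2-SVP in the gas phase. The calculation also has a reaction energy of -5.9 kcal/mol in electronic energy between the separate, relaxed molecules of the two sides at ωB97M-V/def2-TZVP//B3LYP-D3(BJ)/def2-SVP in the gas phase. The blind forecast of -13.0 kcal/mol for the reaction energy in electronic energy between the separate, relaxed molecules of the two sides at ωB97M-V/def2-TZVP//B3LYP-D3(BJ)/def2-SVP in the gas phase lies 7.1 kcal/mol under the calculated value.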